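How high is the barrier of the step `N[C@@H:8]([CH3:1])[C@@H:4](N)[C:5](=O)O>>N/[CH:8]=[CH:4]/N.O=[C:5](O)[CH3:1]`, and what does its transition state look like?

On seeing the structures, the forecaster thought that the step would be a single four-centre rearrangement, with the methyl group sliding from C8 to the carboxyl carbon C5. As drawn, C8 bears the methyl carbon C1 and one amino group, C4 bears the other amino group and the carboxyl carbon C5, and C4 is joined to C8. On the product side C1 sits on C5 in acetic acid, while C4 and C8 keep their amino groups and are joined by a double bond. Four changes connect the two sides: C1-C5 forms, C4-C5 breaks, C8-C1 breaks, and C4-C8 rises to a double bond. The reacting atoms C1, C8, C4 and C5 make up a ring of four atoms at the transition state.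

The forecaster reasoned that overlap would be poor in this array because C1 would have to stay partly bonded to both C8 and C5. It thought that the substituents would give some help. The amino group on C8 should stabilise the cation-like character expected there as C8-C1 stretches. The carbonyl carbon C5 should accept the electron density that the methyl carbon brings, and the amino group on C4 should stabilise the forming double bond. The forecaster reasoned that both products should be reasonable ones, and that the overall energy change should therefore argue against a transition state lying close to the products. The forecaster concluded that the poor four-centre geometry should outweigh the help from the substituents and should decide the barrier. It expected C1-C5 to be long at the transition state and C8-C1 to be already stretched, with both bonds partly made or broken. A central transition state should result, with the two bonds in balance.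

Now the energy. What follows is electronic energy at M06-2X/def2-TZVP on geometries from B3LYP-D3(BJ)/def2-SVP in the gas phase wherever nothing else is named, with each barrier counted from the minimum at the reactant end of the path. The transition state of the step has a single imaginary frequency of 679i cm-1. The climb to it is a barrier in electronic energy above the minimum at the reactant end of the path at M06-2X/def2-TZVP//B3LYP-D3(BJ)/def2-SVP in the gas phase that comes to 81.1 kcal/mol. The blind forecast of 70.0 kcal/mol for the barrier in electronic energy above the minimum at the reactant end of the path at M06-2X/def2-TZVP//B3LYP-D3(BJ)/def2-SVP in the gas phase lies 11.1 kcal/mol under the calculated value. Next comes a reaction energy in electronic energy between the minima at the two ends of the path at M06-2X/def2-TZVP//B3LYP-D3(BJ)/def2-SVP in the gas phase that comes to 16.1 kcal/mol.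

Now the geometry. The path shows C1-C5 at 1.50 Å at the product end of the path and C1-C5 at 1.93 Å at the transition state. The forecast of 2.15 Å for C1-C5 is 0.22 Å longer than the calculated value. The old bond of the methyl carbon appears as C8-C1 at 1.53 Å at the reactant end of the path and C8-C1 at 2.35 Å at the transition state. The forecast of 2.05 Å for C8-C1 is 0.30 Å shorter than the calculated value. The bond that joins C5 to C4 has C4-C5 at 1.53 Å at the reactant end of the path and C4-C5 at 1.55 Å at the transition state.

Which bonds carry the motion across the saddle? C1-C5 makes up 78% of the stretching of the three forming and breaking bonds in the imaginary mode, and C8-C1 makes up 18% of the stretching of the three forming and breaking bonds in the imaginary mode. C4-C5 makes up 4% of the stretching of the three forming and breaking bonds in the imaginary mode. How many stages does the path have? The path runs in one stage.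

How far have the bonds come? The charges are IAO charges and the bond orders are of Wiberg's kind, in the IAO basis, at B3LYP-D3(BJ)/def2-SVP. The transition state carries a C1-C5 bond order of 0.54 at the transition state, a C4-C5 bond order of 0.87 and a C8-C1 bond order of 0.22. The link between the two carbons that keep their amino groups shows a C4-C8 bond order of 0.99. In terms of progress, C1-C5 stands at 55% of its change in bond order, and C8-C1 stands at 78% of its change in bond order. These two bonds are less in balance than the forecaster expected, with C8-C1 further along. C4-C5 stands at 7% of its change in bond order. At the transition state, C1-C5 is further along than C4-C5, and at the transition state, C4-C5 is less advanced than C8-C1. As for the sequence, along the path C1-C5 changes before C4-C5, and along the path C8-C1 changes before C4-C5. The three forming and breaking bonds have made 47% of their change in bond order on average at the transition state. The blind forecast that the transition state would be central holds: this is a central transition state.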